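Which bonds change in the step `CC[C:7](=[O:4])/[CH:6]=[C:9](/C)[O:8][C:5](=O)c1ccccc1Cl>>CC/[C:7]([O:4][C:5](=O)c1ccccc1Cl)=[CH:6]/[C:9](C)=[O:8]`, and what does each reacting atom bear on either side of it?

The step drawn here, read from left to right, is a 1,5-shift of an acyl group between the two oxygens of an enol ester of a 1,3-dicarbonyl compound.

O4-C5 has to be made and O8-C5 has to be broken. That makes one bond formed and one bond broken, and both belong to the same carbon, C5. This atom is the carbonyl carbon of the acyl group. It keeps its own carbonyl oxygen, which carries no label in the reaction, and it keeps its bond to a benzene ring. On that ring, the carbon next to the one bonded to C5 bears a chlorine atom.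

The reactant is a single neutral molecule with no formal charges. Its reacting atoms form an open chain, O4, C7, C6, C9, O8, with C5 attached to O8 at one end of the chain. O4 is a ketone oxygen, bonded to C7 by a double bond and to nothing else. C7 bears an ethyl group and is joined to C6 by a single bond. C6 bears one hydrogen and is joined to C9 by a double bond. C9 bears a methyl group and O8, and O8 is singly bonded to both C9 and C5.

Four further bonds change along the chain. C7-C6 rises to a double bond and C9-O8 rises to a double bond, while O4-C7 drops to a single bond and C6-C9 drops to a single bond. The ethyl group, the methyl group and the hydrogen on C6 all stay on their carbons.

The product is again an enol ester, with the acyl group now on O4 at the ethyl-bearing C7, and with a methyl ketone at C9.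

Counted from the reactant at its lowest located minimum; in this class one molecule passes through the saddle point; all at B3LYP-D3(BJ)/def2-SVP, geometries and harmonic frequencies too, as an ideal gas at 298.15 K and 1 atm.

The Gibbs free energy of activation is the electronic barrier plus the changes in zero-point energy and thermal enthalpy, plus the entropy term, which is minus the temperature times the change in entropy.

In electronic energy 12.1 kcal/mol, in free energy 12.1 kcal/mol: this reaction's correction comes to 0.0 kcal/mol.

Four in five of 213 counted reactions of the class show a correction from -0.2 kcal/mol to +1.6 kcal/mol, median +0.7 kcal/mol; here it lies inside that range.

What to try on a further reaction of the class: add 0.7 kcal/mol, allow a margin of 0.9 kcal/mol; at least four cases in five stayed inside that.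

For this reaction the sum is 12.8 kcal/mol, the computed barrier 12.1 kcal/mol: a gap of 0.7 kcal/mol, inside the margin.

How often such an estimate holds was counted on some computed cases of the class; for further cases it may hold less often.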